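The ring to keep in view in `c1ccc(-[c:5]2o[cH:2][cH:6][cH:8]2)cc1.FC(F)[CH:9]=[O:1]>>FC(F)[C@H:9]1[C@@H:2]2O[C@@:5](c3ccccc3)([CH:8]=[CH:6]2)[O:1]1` is the ring of the reacting atoms at the saddle point, six atoms in all: C2, C6, C8, C5, O1 and C9. As drawn, from left to right, this step is a hetero-Diels-Alder reaction of a diene with a heterodienophile. Reading the left side: C5 carries the phenyl group, C2 is the other carbon attached to the ring oxygen, and C6 and C8 link the two. C9 is the aldehyde carbon with the difluoromethyl group on it, and O1 is its oxygen. Two bonds form: C2-C9 and C5-O1. C9-O1 drops to a single bond, C2-C6 and C8-C5 drop to single bonds as well, and C6-C8 rises to a double bond. In the product, C2 and C5 are linked through the ring oxygen, through C6-C8 and through C9-O1. The saddle point is endo, with the difluoromethyl group as the reference group.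

The saddle point and the minima on both sides were optimised at B3LYP-D3(BJ)/def2-SVP, and every other level in these notes is a single point on those geometries. Questions for later me: how high is the barrier, and which sign does the reaction energy carry? How far do those two numbers differ from one level to the next?

Unless something else is named, barriers are counted from the separated molecules and given in electronic energy, in the gas phase, at B3LYP-D3(BJ)/def2-SVP. The starting number is a barrier that comes to 14.7 kcal/mol in electronic energy above the separated molecules at B3LYP-D3(BJ)/def2-SVP in the gas phase. Its partner for the two sides of the step is a 2.5 kcal/mol reaction energy in electronic energy between the separate, relaxed molecules of the two sides at B3LYP-D3(BJ)/def2-SVP in the gas phase.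

Two of the remaining levels share a functional and differ in basis set, and they come next. For the first of the pair, the calculation has a barrier that comes to 16.0 kcal/mol in electronic energy above the separated molecules at M06-2X/6-311+G(d,p)//B3LYP-D3(BJ)/def2-SVP in the gas phase. The two sides come out with a -2.4 kcal/mol reaction energy in electronic energy between the separate, relaxed molecules of the two sides at M06-2X/6-311+G(d,p)//B3LYP-D3(BJ)/def2-SVP in the gas phase. For the shift, in electronic energy in the gas phase, the change from B3LYP-D3(BJ)/def2-SVP to M06-2X/6-311+G(d,p)//B3LYP-D3(BJ)/def2-SVP raises the barrier, counted from the separated molecules, by 1.3 kcal/mol.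

Keeping the functional and taking the second basis set, we arrive at a barrier that comes to 17.7 kcal/mol in electronic energy above the separated molecules at M06-2X/def2-TZVP//B3LYP-D3(BJ)/def2-SVP in the gas phase. Beside it stands a -0.6 kcal/mol reaction energy in electronic energy between the separate, relaxed molecules of the two sides at M06-2X/def2-TZVP//B3LYP-D3(BJ)/def2-SVP in the gas phase. Noted for this pair of levels, in electronic energy in the gas phase, the change from B3LYP-D3(BJ)/def2-SVP to M06-2X/def2-TZVP//B3LYP-D3(BJ)/def2-SVP raises the barrier, counted from the separated molecules, by 3.0 kcal/mol.

A different functional now. This one yields a barrier that comes to 13.4 kcal/mol in electronic energy above the separated molecules at PBE0-D3(BJ)/def2-TZVP//B3LYP-D3(BJ)/def2-SVP in the gas phase. The step itself comes with a -1.9 kcal/mol reaction energy in electronic energy between the separate, relaxed molecules of the two sides at PBE0-D3(BJ)/def2-TZVP//B3LYP-D3(BJ)/def2-SVP in the gas phase. Written down as a shift, in electronic energy in the gas phase, the change from B3LYP-D3(BJ)/def2-SVP to PBE0-D3(BJ)/def2-TZVP//B3LYP-D3(BJ)/def2-SVP lowers the barrier, counted from the separated molecules, by 1.3 kcal/mol.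

The last two levels have related names and share a basis set. The first of these has a barrier that comes to 15.6 kcal/mol in electronic energy above the separated molecules at ωB97M-V/def2-TZVP//B3LYP-D3(BJ)/def2-SVP in the gas phase. For the two sides, I note a -3.1 kcal/mol reaction energy in electronic energy between the separate, relaxed molecules of the two sides at ωB97M-V/def2-TZVP//B3LYP-D3(BJ)/def2-SVP in the gas phase. As for its shift, in electronic energy in the gas phase, the change from B3LYP-D3(BJ)/def2-SVP to ωB97M-V/def2-TZVP//B3LYP-D3(BJ)/def2-SVP moves the barrier, counted from the separated molecules, by 0.9 kcal/mol: the two values count as about the same.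

That leaves the final entry, with a barrier that comes to 18.7 kcal/mol in electronic energy above the separated molecules at ωB97X-D/def2-TZVP//B3LYP-D3(BJ)/def2-SVP in the gas phase. The two sides here carry a 1.9 kcal/mol reaction energy in electronic energy between the separate, relaxed molecules of the two sides at ωB97X-D/def2-TZVP//B3LYP-D3(BJ)/def2-SVP in the gas phase. To close the list of shifts, in electronic energy in the gas phase, the change from B3LYP-D3(BJ)/def2-SVP to ωB97X-D/def2-TZVP//B3LYP-D3(BJ)/def2-SVP raises the barrier, counted from the separated molecules, by 4.0 kcal/mol.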